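`C[CH:6]=[N+:8]=[N-:9].CN(C)C(=O)C[C:2]#[CH:4]`

How does this diazo compound join the alkyne, and how high is the barrier on the way?

Begin with the ring of five atoms in which the bonds change: C6, N8 and N9 from one partner, C4 and C2 from the other. Here they are in the reaction as drawn: `C[CH:6]=[N+:8]=[N-:9].CN(C)C(=O)C[C:2]#[CH:4]>>CN(C)C(=O)C[C:2]1=[CH:4][C@@H:6](C)[N:8]=[N:9]1`. As drawn, from left to right, this step is a 1,3-dipolar cycloaddition of a diazo compound to an alkyne.

Take the two reactants one at a time. In `C[CH:6]=[N+:8]=[N-:9]` the carbon C6 carries a methyl group and one hydrogen. It is drawn double to N8, which carries the formal positive charge, and N8 is drawn double to N9, which carries the formal negative charge. In `[CH:4]#[C:2]CC(=O)N(C)C` the triple bond joins C2 and C4. C4 stands at the end of the chain and carries a hydrogen, while C2 carries a methylene group that leads on to the dimethylamide group.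

Now read the product, `C[C@@H:6]1[CH:4]=[C:2](CC(=O)N(C)C)[N:9]=[N:8]1`. Two bonds form, C6-C4 and N9-C2, and these close the ring. C6-N8 drops to a single bond. C4-C2, drawn triple on the left, is drawn double on the right. The formal charges on N8 and N9 are gone. The methyl group stays on C6, and the methylene group stays on C2.

The drawings leave three things open, and we can take them as questions while we follow the path from the reactant end toward the product end. Two conventions come in here. Energies are given in electronic energy at B3LYP-D3(BJ)/def2-SVP in the gas phase and a barrier is counted from the complex of the two partners, unless something else is named. Charges are IAO charges and bond orders are Wiberg bond orders in the IAO basis.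

Where on the path does the transition state lie? The transition state is reached at 29% of the stretch of the path in which the bonds change. Look at C6-C4 and N9-C2 at that point: at 29% of the stretch of the path in which the bonds change, the electronic energy at B3LYP-D3(BJ)/def2-SVP in the gas phase is 16.4 kcal/mol above the complex of the two partners, with C6-C4 at 2.24 Å (bond order 0.30), N9-C2 at 2.39 Å (0.22).

How high is the barrier there? The calculation gives a barrier that comes to 16.4 kcal/mol in electronic energy above the complex of the two partners at B3LYP-D3(BJ)/def2-SVP in the gas phase. Beside it stands a barrier that comes to 17.6 kcal/mol in electronic energy above the complex of the two partners at ωB97M-V/def2-TZVP//B3LYP-D3(BJ)/def2-SVP in the gas phase.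

How far have the two forming bonds come at the transition state? Early or late is judged here by the bond orders: on average the two forming bonds have come 25% of their way at the transition state (early under 40%, late over 60%), which makes it early; the place on the way, in per cent of the stretch, is a second measure.

The path has a single stage.

Now turn once again to C6-C4 and N9-C2: at 96% of the stretch of the path in which the bonds change, the electronic energy at B3LYP-D3(BJ)/def2-SVP in the gas phase is 38.5 kcal/mol below the complex of the two partners, with C6-C4 at 1.53 Å (bond order 1.00), N9-C2 at 1.60 Å (0.95). The path goes on beyond the point at 96% of that stretch: the energy there is still 14.6 kcal/mol above the minimum at the product end of the path. The step comes with a -53.1 kcal/mol reaction energy in electronic energy between the minima at the two ends of the path at B3LYP-D3(BJ)/def2-SVP in the gas phase.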